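Look at what sits around the reacting atoms in `C[Se@@:4]([CH2:1][C:2](c1ccc(Br)cc1)=[CH2:6])=[O:9]>>C[Se:4][O:9][CH2:6][C:2](c1ccc(Br)cc1)=[CH2:1]`. Selenium, Se4, carries a methyl group and the oxygen O9, and it is bonded to the methylene carbon C1. C1 is joined to C2, and C2 is double-bonded to the methylene end C6. Reading from left to right, C6-O9 forms, C1-Se4 breaks, C2-C1 gains double-bond character, and C6-C2 and Se4-O9 each drop to a single bond. The reacting atoms form a ring of five atoms at the transition state.

The one change is the group on C2: a 4-bromophenyl ring in `[CH2:6]=[C:2]([CH2:1][Se@:4](C)=[O:9])c1ccc(Br)cc1` and a tert-butoxy group, joined through its oxygen, in `[CH2:6]=[C:2]([CH2:1][Se@@:4](C)=[O:9])OC(C)(C)C`. C2 takes part in neither the bond that forms nor the bond that breaks, yet it stands next to both C1 and C6.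

From the structures the forecaster reasoned that the allyl fragment would carry partial positive character at the transition state. It expected the tert-butoxy group to donate lone-pair density into that fragment and to stabilise it, probably a mistake, since a donor on the middle carbon of an allyl unit does little to stabilise positive charge at the ends. The forecaster mistakenly argued that this donor would leave the reactant largely undisturbed, though its lone pair is already conjugated with the alkene in that enol ether, and so expected that its effect would land mainly on the transition state. In the forecaster's picture, the 4-bromophenyl ring should offer weak donor help and should give up part of its conjugation with the alkene. The forecaster concluded that the tert-butoxy member would have the lower barrier and that the 4-bromophenyl member would lie above it by a clear gap.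

What follows is electronic energy at ωB97M-V/def2-TZVP on geometries from B3LYP-D3(BJ)/def2-SVP in the gas phase, with each barrier counted from the reactant at its lowest located minimum, wherever nothing else is named. The blind forecast that the tert-butoxy member would have the lower barrier does not hold: the barrier in electronic energy above the reactant at its lowest located minimum at ωB97M-V/def2-TZVP//B3LYP-D3(BJ)/def2-SVP in the gas phase for the tert-butoxy member, 23.6 kcal/mol, is higher than that for the 4-bromophenyl member, 17.7 kcal/mol. In the calculation, the barrier in electronic energy above the reactant at its lowest located minimum at ωB97M-V/def2-TZVP//B3LYP-D3(BJ)/def2-SVP in the gas phase of the 4-bromophenyl member lies 5.9 kcal/mol below that of the tert-butoxy member. On the size of the gap, the blind forecast of 2.5 kcal/mol for the gap by which the tert-butoxy member would lie below the other, both barriers taken in electronic energy above the reactant at its lowest located minimum at ωB97M-V/def2-TZVP//B3LYP-D3(BJ)/def2-SVP in the gas phase, came out 8.4 kcal/mol too large.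

For the transition states, bond orders are Wiberg bond orders in the IAO basis, at B3LYP-D3(BJ)/def2-SVP. Start with the bond that forms at the alkene end, C6-O9. At the saddle point, C6-O9 at the transition state of the tert-butoxy member, 2.16 Å, is longer than that bond at the transition state of the 4-bromophenyl member, 2.10 Å. The calculation also finds that the share of its change in bond order that C6-O9 has made at the transition state of the tert-butoxy member, 31%, and that at the transition state of the 4-bromophenyl member, 33%, are about the same.

The next bond is C1-Se4, the one that breaks on the other side of C2. Here C1-Se4 at the transition state of the tert-butoxy member, 2.56 Å, is longer than that bond at the transition state of the 4-bromophenyl member, 2.46 Å, and the share of its change in bond order that C1-Se4 has made at the transition state of the 4-bromophenyl member, 45%, is smaller than that at the transition state of the tert-butoxy member, 51%. Set one bond against the other and C1-Se4 is further along than C6-O9 at the transition state of the tert-butoxy member. On the path as a whole, the transition state of the tert-butoxy member is central, and the transition state of the 4-bromophenyl member is early.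

The path ends at `C=C(CO[Se]C)c1ccc(Br)cc1` and at `C=C(CO[Se]C)OC(C)(C)C`, and the reaction energy in electronic energy between the reactant and the product, each at its lowest located minimum at ωB97M-V/def2-TZVP//B3LYP-D3(BJ)/def2-SVP in the gas phase for the tert-butoxy member, -12.8 kcal/mol, and that for the 4-bromophenyl member, -13.7 kcal/mol, are about the same.

Does the C6-O9 distance at the transition state go along with the barrier here?

In this pair the lower barrier in electronic energy above the reactant at its lowest located minimum at ωB97M-V/def2-TZVP//B3LYP-D3(BJ)/def2-SVP in the gas phase goes with the shorter C6-O9 distance at the transition state.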